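`CCOC(=O)C[c:9]1[n:3][n:1][n:4](C)[n:6]1`

Which groups sit on the reacting atoms? The ring carbon C9 carries a methylene group, and that methylene leads on to the ethyl ester group. N4 carries a methyl group. N3, N1 and N6 carry no substituent at all.

How are these atoms linked? The ring as drawn has five members, one carbon and four nitrogens: a tetrazole. Going round it from C9, one meets N3, N1, N4 and N6, and N6 closes the ring back to C9. So N6 stands between the substituted carbon and the methylated nitrogen, and N3 and N1 form the adjacent pair on the opposite side of the ring.

What does the step make of this ring? The reaction is drawn as `CCOC(=O)C[c:9]1[n:3][n:1][n:4](C)[n:6]1>>CCOC(=O)C[C:9]#[N+:6][N-:4]C.[N:3]#[N:1]`. Two ring bonds break, C9-N3 and N4-N1. That cuts the adjacent pair N3 and N1 out of the ring, and these two atoms leave as a molecule of nitrogen, with N1-N3 drawn as a triple bond.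

What remains of the other fragment? It is an open chain. The methylene stands on C9, C9-N6 is drawn as a triple bond, and N6 stays joined to N4, which keeps its methyl group. N6 now bears a positive formal charge and N4 a negative one. The ethyl ester group is carried along on its methylene, and none of its bonds is among those that change.

How high is the barrier to this opening of the ring?

Each number in a solvent rests on single points at the gas-phase geometries, in electronic energy at B3LYP-D3(BJ)/def2-SVP, and is set against the gas phase; the barrier is counted from the minimum at the reactant end of the path; up to 0.5 kcal/mol counts as about the same. The calculation finds a barrier of 44.5 kcal/mol in the gas phase for the loss of nitrogen from the ring. In acetonitrile the conductor-like model raises the barrier by 3.7 kcal/mol and SMD raises it by 4.2 kcal/mol. In toluene the conductor-like model raises the barrier by 2.1 kcal/mol and SMD raises it by 2.2 kcal/mol. In the conductor-like model the barrier comes out 1.6 kcal/mol higher in acetonitrile than in toluene.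

What happens to the charge on the ring atoms on the way to the saddle point?

Charges are IAO charges. The labelled atoms are the ring atoms as drawn, C9, N3, N1, N4 and N6, and at them C9-N3 and N4-N1 break, and C9-N6 and N1-N3 are drawn as triple bonds in the products. The labelled atoms bear 0.52 e less charge, whatever its sign, at the transition state than at the reactant end of the path. Of every 100 steps computed alike whose labelled atoms bear over 0.10 e less charge, signs aside, at the transition state, acetonitrile in the conductor-like model lowers the barrier in 31, leaves it about the same in 35 and raises it in 34: this step is one of the 34 with the higher barrier; in SMD acetonitrile raises this step's barrier.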